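The bonds to make in `COC(=O)C[N+:8](=[CH2:3])[O-:7].N#CC[CH:1]=[CH2:9]>>COC(=O)C[N:8]1[CH2:3][CH2:9][C@@H:1](CC#N)[O:7]1` are C3-C9 and O7-C1. Nothing is cut outright. C3-N8 drops to a single bond, and C9-C1 drops to a single bond. N8-O7 is drawn as a single bond on both sides of the arrow.

I start with what each partner brings. The nitrone `[CH2:3]=[N+:8]([O-:7])CC(=O)OC` brings three atoms. C3 is a methylene end, double-bonded to N8. N8 carries the formal positive charge and O7 the formal negative charge. N8 also holds a side chain: a methylene attached to the methyl ester group. The alkene `[CH2:9]=[CH:1]CC#N` brings two atoms. C9 is its terminal methylene, and C1 carries one hydrogen and a methylene attached to the cyano group.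

Which end meets which end? The product `COC(=O)C[N:8]1[CH2:3][CH2:9][C@@H:1](CC#N)[O:7]1` answers that as drawn. C3 is joined to C9, so the two methylene ends are linked. O7 is joined to C1, so the oxygen sits on the carbon with the cyano side chain. The ring runs from N8 to C3, C9, C1 and O7 and back to N8, which makes the product an isoxazolidine. Three atoms from one partner and two from the other give a ring of five.

No hydrogen moves: C3 and C9 each keep two, and C1 keeps one. The formal charges are gone in the product, where N8 and O7 are both neutral. C1 is now a stereocentre, and the product is drawn with one configuration there. The cyano and ester groups stay as drawn on both sides. At the transition state the five reacting atoms form a ring, and its shape is endo.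

No structure was relaxed in a solvent: each number there rests on single points at the gas-phase geometries and is set against the gas phase; energies are electronic, at B3LYP-D3(BJ)/def2-SVP, the barrier counted from the complex of the two partners; 0.5 kcal/mol or less counts as about the same. For this cycloaddition the calculation finds a barrier of 14.4 kcal/mol in the gas phase. In acetonitrile the conductor-like model raises the barrier by 1.6 kcal/mol and SMD raises it by 1.3 kcal/mol. C1 keeps its cyano side chain throughout the step. In toluene the conductor-like model raises the barrier by 0.8 kcal/mol and SMD raises it by 0.5 kcal/mol: the second counts as about the same as in the gas phase. In the conductor-like model the barrier comes out 0.8 kcal/mol higher in acetonitrile than in toluene. N8 keeps its ester side chain throughout the step as well. By charge is meant the IAO charge. The labelled atoms are C3, N8 and O7 of the nitrone and C1 and C9 of the alkene: at them C3-C9 and O7-C1 form, C3-N8 and C9-C1 drop to single bonds, and N8-O7 stays drawn as a single bond. The labelled atoms bear 0.29 e less charge, whatever its sign, at the transition state than at the reactant end of the path. Take 100 steps computed alike whose labelled atoms bear over 0.10 e less charge, signs aside, at the transition state: acetonitrile in the conductor-like model lowers the barrier in 31 of them, leaves it about the same in 36 and raises it in 33; this step is among the 33 with the higher barrier; in SMD acetonitrile raises this step's barrier.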